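In `N#C/[CH:6]=[CH:2]/[CH:4]=[CH2:7].CC1(C)CC(C)(C)[C:9]1=[S:3]>>CC1(C)CC(C)(C)[C:9]12[C@H:6](C#N)[CH:2]=[CH:4][CH2:7][S:3]2`, the cyano group sits on C6, one end of the diene, and the other end, C7, is a methylene end with no substituent. C9 is the thiocarbonyl carbon, doubly bonded to S3. It belongs to a four-membered ring, and each of its two ring neighbours carries two methyl groups. Two bonds form, C6-C9 and C7-S3, and they close a six-membered ring of C9, C6, C2, C4, C7 and S3 in the drawn product. C2-C4 rises to a double bond. C6-C2 drops to a single bond, C4-C7 drops to a single bond, and C9-S3 drops to a single bond.

As drawn, from left to right, this step is a hetero-Diels-Alder reaction of a diene with a thiocarbonyl compound.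

The saddle point and the minima on both sides were optimised at B3LYP-D3(BJ)/def2-SVP, and every other level discussed here is a single point on those geometries. How high is the barrier of this step, and how far does that number differ from level to level? What does the reaction energy do across the same levels? A convention comes first: unless something else is named, an energy here is an electronic energy at B3LYP-D3(BJ)/def2-SVP in the gas phase and a barrier is counted from the separated molecules.

The shifts can be taken one level at a time. To begin, set against B3LYP-D3(BJ)/def2-SVP, B3LYP/def2-SVP//B3LYP-D3(BJ)/def2-SVP raises the barrier, counted from the separated molecules, by 12.9 kcal/mol; both barriers are in electronic energy in the gas phase. Two pairs of levels remain, each pair one name with two basis sets. In the first pair, set against B3LYP-D3(BJ)/def2-SVP, M06-2X/6-31G(d)//B3LYP-D3(BJ)/def2-SVP raises the barrier, counted from the separated molecules, by 4.5 kcal/mol; both barriers are in electronic energy in the gas phase. With the second basis set of that pair, set against B3LYP-D3(BJ)/def2-SVP, M06-2X/6-311+G(d,p)//B3LYP-D3(BJ)/def2-SVP raises the barrier, counted from the separated molecules, by 5.3 kcal/mol; both barriers are in electronic energy in the gas phase. The last pair opens in the same form: set against B3LYP-D3(BJ)/def2-SVP, ωB97X-D/def2-SVP//B3LYP-D3(BJ)/def2-SVP raises the barrier, counted from the separated molecules, by 5.3 kcal/mol; both barriers are in electronic energy in the gas phase. Its second basis set completes the series: set against B3LYP-D3(BJ)/def2-SVP, ωB97X-D/def2-TZVP//B3LYP-D3(BJ)/def2-SVP raises the barrier, counted from the separated molecules, by 7.3 kcal/mol; both barriers are in electronic energy in the gas phase.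

Now the barriers themselves, in that order of levels. The geometry's own level has a barrier that comes to 12.8 kcal/mol above the separated molecules, in electronic energy at B3LYP-D3(BJ)/def2-SVP in the gas phase. Next comes a barrier that comes to 25.7 kcal/mol above the separated molecules, in electronic energy at B3LYP/def2-SVP//B3LYP-D3(BJ)/def2-SVP in the gas phase. The first pair opens with a barrier that comes to 17.3 kcal/mol above the separated molecules, in electronic energy at M06-2X/6-31G(d)//B3LYP-D3(BJ)/def2-SVP in the gas phase. Its second member carries a barrier that comes to 18.1 kcal/mol above the separated molecules, in electronic energy at M06-2X/6-311+G(d,p)//B3LYP-D3(BJ)/def2-SVP in the gas phase. The last pair opens with a barrier that comes to 18.1 kcal/mol above the separated molecules, in electronic energy at ωB97X-D/def2-SVP//B3LYP-D3(BJ)/def2-SVP in the gas phase. Its second member carries a barrier that comes to 20.1 kcal/mol above the separated molecules, in electronic energy at ωB97X-D/def2-TZVP//B3LYP-D3(BJ)/def2-SVP in the gas phase.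

What separates the spiro product from the two starting molecules? The geometry's own level has a reaction energy that comes to -27.8 kcal/mol between the separate, relaxed molecules of the two sides, in electronic energy at B3LYP-D3(BJ)/def2-SVP in the gas phase. Next comes a reaction energy that comes to -12.2 kcal/mol between the separate, relaxed molecules of the two sides, in electronic energy at B3LYP/def2-SVP//B3LYP-D3(BJ)/def2-SVP in the gas phase. The first pair opens with a reaction energy that comes to -32.6 kcal/mol between the separate, relaxed molecules of the two sides, in electronic energy at M06-2X/6-31G(d)//B3LYP-D3(BJ)/def2-SVP in the gas phase. Its second member carries a reaction energy that comes to -30.7 kcal/mol between the separate, relaxed molecules of the two sides, in electronic energy at M06-2X/6-311+G(d,p)//B3LYP-D3(BJ)/def2-SVP in the gas phase. The last pair opens with a reaction energy that comes to -34.1 kcal/mol between the separate, relaxed molecules of the two sides, in electronic energy at ωB97X-D/def2-SVP//B3LYP-D3(BJ)/def2-SVP in the gas phase. Its second member carries a reaction energy that comes to -28.4 kcal/mol between the separate, relaxed molecules of the two sides, in electronic energy at ωB97X-D/def2-TZVP//B3LYP-D3(BJ)/def2-SVP in the gas phase.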